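`COC(=O)c1ccc([C@:1]2(C(F)(F)F)[CH2:5][C:8](=O)[O:4]2)cc1`

A: Both reactants are four-membered rings of C1, C5, C8 and O4: `COC(=O)c1ccc([C@:1]2(C(F)(F)F)[CH2:5][C:8](=O)[O:4]2)cc1` and `CC(=O)OC[C@:1]1(C(F)(F)F)[CH2:5][C:8](=O)[O:4]1`. C1 carries a trifluoromethyl group and the group that varies, 4-(methoxycarbonyl)phenyl in one member and acetoxymethyl in the other. C5 is a methylene, and C8 is the carbonyl carbon bonded to O4.

B: Which bonds have to change?

A: C5-C1 breaks and O4-C8 breaks. C1-O4 rises to a double bond, and C5-C8 rises to a double bond. The products are `C=C=O` and a ketone at C1: `COC(=O)c1ccc(C(=O)C(F)(F)F)cc1` for the 4-(methoxycarbonyl)phenyl member, `CC(=O)OCC(=O)C(F)(F)F` for the acetoxymethyl member.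

B: And the group that varies sits on a reacting atom?

A: Directly on C1, the carbon that gives up its bond to C5 and takes the double bond to O4.

B: What would one expect from the structures?

A: The forecaster reasoned that an aryl ring on C1 would conjugate with the forming carbonyl and spread what accumulates at that carbon. It expected the para ester to leave that benefit in place. It expected the acetoxymethyl group to offer no conjugation and thought its inductive pull would slightly destabilise C1. The forecaster expected the 4-(methoxycarbonyl)phenyl member to have the lower barrier and guessed a size for the gap. Energies now: barriers are counted from the reactant at its lowest located minimum; unless something else is named they are given in electronic energy, in the gas phase, at ωB97M-V/def2-TZVP//B3LYP-D3(BJ)/def2-SVP. The blind forecast that the 4-(methoxycarbonyl)phenyl member would have the lower barrier does not hold: the barrier in electronic energy above the reactant at its lowest located minimum at ωB97M-V/def2-TZVP//B3LYP-D3(BJ)/def2-SVP in the gas phase for the acetoxymethyl member, 54.3 kcal/mol, is lower than that for the 4-(methoxycarbonyl)phenyl member, 58.4 kcal/mol.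

B: And the size of the gap?

A: The blind forecast of 3.0 kcal/mol for the gap by which the 4-(methoxycarbonyl)phenyl member would lie below the other, both barriers taken in electronic energy above the reactant at its lowest located minimum at ωB97M-V/def2-TZVP//B3LYP-D3(BJ)/def2-SVP in the gas phase, came out 7.1 kcal/mol too large. In the calculation, the barrier in electronic energy above the reactant at its lowest located minimum at ωB97M-V/def2-TZVP//B3LYP-D3(BJ)/def2-SVP in the gas phase of the 4-(methoxycarbonyl)phenyl member lies 4.1 kcal/mol above that of the acetoxymethyl member.

B: What do the two transition states look like?

A: Charges are IAO charges and bond orders are Wiberg bond orders in the IAO basis, at B3LYP-D3(BJ)/def2-SVP. The transition state is late in both members. The two members are about the same in the mean share of their change in bond order that the two breaking bonds have made and the charge on C1, all at the transition state.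

B: The group stands on C1. The next bonds to ask about are C5-C1 and O4-C8.

A: At the transition state of the 4-(methoxycarbonyl)phenyl member, C5-C1 and O4-C8 are about equally far along. In the other member, O4-C8 is further along than C5-C1 at the transition state of the acetoxymethyl member. On how evenly the two bonds change, the synchronicity at the transition state of the acetoxymethyl member, 0.68, is smaller than that at the transition state of the 4-(methoxycarbonyl)phenyl member, 0.99.

B: And the charges on the ring atoms?

A: The charge on C5 at the transition state of the acetoxymethyl member, -0.41 e, is more positive than that at the transition state of the 4-(methoxycarbonyl)phenyl member, -0.44 e. The charge on O4 at the transition state of the 4-(methoxycarbonyl)phenyl member, -0.45 e, is more positive than that at the transition state of the acetoxymethyl member, -0.60 e. The charge on C8 at the transition state of the 4-(methoxycarbonyl)phenyl member, 0.49 e, is more negative than that at the transition state of the acetoxymethyl member, 0.57 e.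

B: Where does the step end?

A: The calculation finds that the reaction energy in electronic energy between the separate, relaxed molecules of the two sides at ωB97M-V/def2-TZVP//B3LYP-D3(BJ)/def2-SVP in the gas phase for the acetoxymethyl member, 36.0 kcal/mol, is higher than that for the 4-(methoxycarbonyl)phenyl member, 32.6 kcal/mol.

B: Does the charge on C8 at the transition state go along with the barrier here?

A: In this pair the lower barrier in electronic energy above the reactant at its lowest located minimum at ωB97M-V/def2-TZVP//B3LYP-D3(BJ)/def2-SVP in the gas phase goes with the more positive charge on C8 at the transition state.

B: And at the level of the geometries?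

A: The barrier in electronic energy above the reactant at its lowest located minimum at B3LYP-D3(BJ)/def2-SVP in the gas phase for the 4-(methoxycarbonyl)phenyl member, 53.1 kcal/mol, is lower than that for the acetoxymethyl member, 54.5 kcal/mol.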